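`FC(F)(F)[C:1]#[N+:5][O-:7].CC/[CH:4]=[CH:9]\C>>CC[C@@H:4]1[C:1](C(F)(F)F)=[N:5][O:7][C@@H:9]1C`

`FC(F)(F)[C:1]#[N+:5][O-:7].C/[CH:9]=[CH:4]\Cl>>C[C@@H:9]1[O:7][N:5]=[C:1](C(F)(F)F)[C@@H:4]1Cl`

The two reactions drawn here belong to one class: read from left to right, each is a 1,3-dipolar cycloaddition of a nitrile oxide to an alkene.

Same in both: the nitrile oxide, whose carbon C1 carries a trifluoromethyl group and is triple-bonded to N5, with N5 (formal plus charge) bonded to O7 (formal minus charge). Same too: the alkene has a C4-C9 double bond, and C9 carries a methyl group and one hydrogen. Two new bonds form, C1-C4 and O7-C9, so the two ends of the nitrile oxide, C1 and O7, join the two alkene carbons. No bond breaks as drawn. C4-C9 drops to a single bond, and C1-N5, triple in the reactant, is a double bond in the product. What differs is the one group on C4: the ethyl member has an ethyl group there, the chloro member a chlorine atom. That group sits directly on C4, an atom of the new bond C1-C4. Each product is a five-membered ring with C1, N5, O7, C9 and C4 in that order around it. The trifluoromethyl group remains on C1, the methyl group on C9, and the ethyl group or the chlorine on C4, now a saturated ring carbon.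

The energies at both levels rest on the geometries optimised at B3LYP-D3(BJ)/def2-SVP; at 1.0 kcal/mol or less a gap counts as too close to call; either member's barrier starts from the separated molecules; the numbers compared are electronic energies in the gas phase.

At M06-2X/def2-TZVP one finds a barrier of 12.9 kcal/mol for the ethyl member and of 16.3 kcal/mol for the chloro member, a gap of 3.4 kcal/mol with the ethyl member as the lower.

The ethyl member comes to a barrier of 10.8 kcal/mol at ωB97M-V/def2-TZVP, the chloro member to one of 13.7 kcal/mol; the ethyl member's is the lower by 2.9 kcal/mol.

The barriers move by -2.1 kcal/mol for the ethyl member and by -2.6 kcal/mol for the chloro member between M06-2X/def2-TZVP and ωB97M-V/def2-TZVP: the gap (the chloro member's barrier less the ethyl member's) goes from +3.4 kcal/mol to +2.9 kcal/mol and so moves by 0.5 kcal/mol.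

Among 865 counted pairs that 961 reactions of the class form, barriers move by 3.1 kcal/mol in the median, gaps by 0.2 kcal/mol, each taken without its sign; in eight of ten pairs the gap moves by 0.6 kcal/mol at most; the order that is called at M06-2X/def2-TZVP, in 479 pairs, stands at ωB97M-V/def2-TZVP in 462, is turned round in none and is too close to call in 17; the count holds this pair too.

Turning to a further pair of the class, the gap at ωB97M-V/def2-TZVP is usually found within 0.6 kcal/mol of the gap at M06-2X/def2-TZVP; a single barrier is another matter: its median move, 3.1 kcal/mol, is at least twice the gap's, 0.2 kcal/mol; these numbers are on the change of level alone, not on how true either level is.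

Here the gap moves by 0.5 kcal/mol and so lies within the 0.6 kcal/mol that eight of ten keep; the pair's order holds: the ethyl member has the lower barrier at M06-2X/def2-TZVP and at ωB97M-V/def2-TZVP.

How often such an estimate holds was counted on some computed cases of the class; for further cases it may hold less often.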